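Right, the drawing comes before anything else. The step is `CS(=O)(=O)[N:8]=[N+:6]=[N-:7].CCCC[C:1]#[CH:3]>>CCCC[c:1]1[n:8](S(C)(=O)=O)[n:6][n:7][cH:3]1`. I read the azide part. N8 is the nitrogen bonded to sulfur, and that sulfur carries two oxygens and a methyl group. N6 is the middle nitrogen, with the formal plus charge. N7 is the terminal nitrogen, with the formal minus charge. Now the alkyne. C1 is the inner alkyne carbon, and it carries the butyl chain. C3 is the terminal alkyne carbon, and it carries a hydrogen.

As drawn, from left to right, this step is a 1,3-dipolar cycloaddition of an azide to an alkyne.

I list what must happen. Two bonds form. N8-C1 joins the sulfonyl-bearing nitrogen to the chain-bearing carbon. N7-C3 joins the terminal nitrogen to the terminal carbon. The sulfonyl group stays on N8 and the butyl chain stays on C1, so these two groups end up on neighbouring ring atoms. C3 keeps its hydrogen. The drawn product holds a five-membered ring. C1-C3 is drawn as a triple bond in the alkyne, and in the product it is a ring bond. N8-N6 and N6-N7 are the azide's drawn bonds, and both become ring bonds.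

That settles the drawing. I fix my terms for the path. Bond orders are Wiberg bond orders in the IAO basis. Unless something else is named, barriers are counted from the complex of the two partners and given in electronic energy, in the gas phase, at B3LYP-D3(BJ)/def2-SVP.

I look at two pairs of atoms, N8 with C1 and N7 with C3. At 1% of the stretch of the path in which the bonds change, the electronic energy at B3LYP-D3(BJ)/def2-SVP in the gas phase is 13.0 kcal/mol above the complex of the two partners, with N8-C1 at 2.52 Å (bond order 0.06), N7-C3 at 2.47 Å (0.08).

Where does the transition state lie? 28% of the stretch of the path in which the bonds change lies before the transition state. How high does it stand? The calculation finds a barrier of 18.9 kcal/mol at B3LYP-D3(BJ)/def2-SVP in the gas phase, in electronic energy, above the complex of the two partners. Beside it stands a barrier of 22.8 kcal/mol at ωB97M-V/def2-TZVP//B3LYP-D3(BJ)/def2-SVP in the gas phase, in electronic energy, above the complex of the two partners. How much have the forming bonds changed in bond order there? At the transition state the two forming bonds stand, on average, at 21% of their change in bond order; under 40% counts as early and over 60% as late, so it is early; the per cent of the stretch measures something else, the place on the way. Along the path the bonds change in one stage.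

I go on to C1 and C3, the two alkyne carbons, and to N8 and N7 on the azide side. At 98% of the stretch of the path in which the bonds change, the electronic energy at B3LYP-D3(BJ)/def2-SVP in the gas phase is 45.2 kcal/mol below the complex of the two partners, with N8-C1 at 1.50 Å (bond order 1.10), N7-C3 at 1.39 Å (1.28).

From the point at 98% of that stretch the energy has 15.0 kcal/mol yet to fall to the minimum at the product end of the path. In the calculation the step has a reaction energy of -60.2 kcal/mol at B3LYP-D3(BJ)/def2-SVP in the gas phase, in electronic energy, between the minima at the two ends of the path.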